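Put yourself where the forecaster stood. You see two molecules, you know which bonds change, you know the level and the medium, and you have no energy, no length and no charge from the calculation. Here is the step: `Clc1cccc([C:5]#[N+:9][O-:4])c1.CC(=O)[C:8]#[CH:2]>>CC(=O)[c:8]1[c:5](-c2cccc(Cl)c2)[n:9][o:4][cH:2]1`. The step drawn here, read from left to right, is a 1,3-dipolar cycloaddition of a nitrile oxide to an alkyne. Partner A is `[O-:4][N+:9]#[C:5]c1cccc(Cl)c1`, which bears O4, C5 and N9, and partner B is `[CH:2]#[C:8]C(C)=O`, which bears C2 and C8. Read the drawing with me. Two bonds must form, C5-C8 and O4-C2, and they close a five-membered ring. The acetyl group stands on C8, and the chlorinated aryl ring stands on C5.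

What can you reason from that alone? The forecaster reasoned that the acetyl group would polarise the alkyne and make C2 its electrophilic end. It reasoned that O4 would reach toward C2, and that the aryl-bearing C5 would have to approach C8 beside the acetyl group at some cost. The forecaster expected a barrier raised by that cost. It expected C5-C8 to be the shorter of the two forming bonds at the transition state because carbon-carbon overlap should build up earlier. The forecaster also expected an early transition state, since both partners would still be close to linear and the ring should be far from closed.

Now open the calculation. How high is the climb? Unless something else is named, an energy here is an electronic energy at ωB97M-V/def2-TZVP on geometries from B3LYP-D3(BJ)/def2-SVP in the gas phase and a barrier is counted from the complex of the two partners. You get a barrier that comes to 16.5 kcal/mol in electronic energy above the complex of the two partners at ωB97M-V/def2-TZVP//B3LYP-D3(BJ)/def2-SVP in the gas phase. The blind forecast of 14.0 kcal/mol for the barrier in electronic energy above the complex of the two partners at ωB97M-V/def2-TZVP//B3LYP-D3(BJ)/def2-SVP in the gas phase proved 2.5 kcal/mol too low.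

What about the cost of bending the two partners? The electronic distortion energy of partner B at B3LYP-D3(BJ)/def2-SVP in the gas phase, 5.9 kcal/mol, is smaller than that of partner A, 17.3 kcal/mol. Against that cost stands an electronic interaction energy of -17.0 kcal/mol between the two distorted partners at the transition state at B3LYP-D3(BJ)/def2-SVP in the gas phase. And the frontier orbitals? The gap from the HOMO of partner B to the LUMO of partner A at B3LYP-D3(BJ)/def2-SVP, 5.6 eV, is larger than the gap from the HOMO of partner A to the LUMO of partner B at B3LYP-D3(BJ)/def2-SVP, 4.9 eV.

Turn to the geometry of the saddle point, and take the carbon end of the new ring. The optimised structure has C5-C8 at 2.30 Å at the transition state. The forecast of 2.22 Å for C5-C8 proved 0.08 Å too short, which counts as a hit. And the oxygen end? There you find O4-C2 at 2.15 Å. The forecast of 2.38 Å for O4-C2 proved 0.23 Å too long. The expectation that C5-C8 would be the shorter of the two forming bonds did not hold: O4-C2 is the shorter. To give you a scale for those distances, the finished ring has C5-C8 at 1.44 Å at the product end of the path and O4-C2 at 1.33 Å.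

What do the bonds themselves look like at the saddle point? The charges are IAO charges and the bond orders are of Wiberg's kind, in the IAO basis, at B3LYP-D3(BJ)/def2-SVP. The two forming bonds carry a C5-C8 bond order of 0.23 at the transition state and an O4-C2 bond order of 0.26. Elsewhere among the reacting atoms, the same structure has an N9-O4 bond order of 1.40, a C5-N9 bond order of 2.11 and a C8-C2 bond order of 2.53. Charge has moved as well: partner A has given up 0.05 e of charge at the transition state, and partner B has taken up 0.05 e of charge at the transition state.

How far is that on the way to the product? C5-C8 has made 19% of its change in bond order at the transition state, and O4-C2 has made 21% of its change in bond order. Along the path the bonds change in one stage. On average the two forming bonds stand at 20% of their change in bond order at the transition state. The blind forecast that the transition state would be early holds: the transition state is early.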